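`O=[CH:7][O:2]/[N:4]=[N:8]\O`

What does this step do to the molecule, and how high is its barrier?

Begin with the groups on the reacting atoms as drawn: C7 is the carbon of a formyl group, with its carbonyl oxygen and one hydrogen, O2 links that group to N4, and N8, the partner of N4 in a double bond, carries a hydroxyl group: `O=[CH:7][O:2]/[N:4]=[N:8]\O>>O=[CH:7]/[N+:4](=[N:8]/O)[O-:2]`.

A carbon-nitrogen bond forms and a carbon-oxygen bond breaks: this pattern the step shares with the other members of its class, steps that start from one molecule, all from two public data sets, all recomputed at one level. The sorting looks at the changing bonds and at which of them share an atom, at nothing beyond in the molecule; the members hold up to 10 non-hydrogen atoms.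

The reactant is a neutral chain, drawn with no formal charge on any atom. Its labelled atoms stand in the order C7, O2, N4, N8, and O2 is the one atom bonded to both C7 and N4. Among the labelled atoms, the C7-O2 bond breaks and the C7-N4 bond forms. At the saddle point three of the four labelled atoms form a ring, C7, O2 and N4, and N8 lies outside it. In the product N4 bears three neighbours, C7, O2 and N8, and a positive formal charge, and O2, bonded to N4 alone, bears a negative formal charge. C7 bears its carbonyl oxygen, its hydrogen and N4.

The two barriers are taken from the minimum at the reactant end of the path; one level serves throughout, B3LYP-D3(BJ)/def2-SVP in the gas phase, for geometries and harmonic frequencies too; in this class one molecule passes through the saddle point. Zero-point energy is what a molecule's vibrations keep at absolute zero; a barrier takes in its change from starting point to saddle point. A correction of -0.8 kcal/mol leads from this step's barrier of 40.2 kcal/mol in electronic energy to 39.4 kcal/mol with zero-point energy. 111 steps counted for the class: a median correction of -1.9 kcal/mol, four in five between -2.2 kcal/mol and -1.4 kcal/mol; this step's correction lies over that range. Taking 1.9 kcal/mol off the electronic barrier of each of these steps gave the one with zero-point energy to within 0.5 kcal/mol in at least four cases in five: the margin to keep. The rule's answer for this step is 38.3 kcal/mol, the calculated barrier 39.4 kcal/mol; they part by 1.1 kcal/mol: outside the margin.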